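Two bonds have to break in `COC(OC)c1ccc(-[c:1]2[n:5][s:3][c:7](=O)[o:8]2)s1>>COC(OC)c1ccc([C:1]#[N+:5][S-:3])s1.O=[C:7]=[O:8]`: C1-O8 and S3-C7, and no pair of atoms that stands unbonded on the left is joined on the right. As drawn, from left to right, this step is a loss of carbon dioxide from a 1,3,4-oxathiazol-2-one to a nitrile sulfide. The reactant `COC(OC)c1ccc(-[c:1]2[n:5][s:3][c:7](=O)[o:8]2)s1` has two five-membered rings joined by a single bond, a thiophene and the oxathiazolone. Within the oxathiazolone, C1 is bonded to N5 and O8, N5 to S3, S3 to C7, and C7 to O8, which closes the ring. C7 also carries a carbonyl oxygen that bears no label. C1 is attached to the thiophene at a carbon next to the sulfur of that ring, and the other carbon next to that sulfur bears a carbon with two methoxy groups and one hydrogen. One product is the nitrile sulfide `COC(OC)c1ccc([C:1]#[N+:5][S-:3])s1`, an open chain at the reacting atoms. In it, C1 carries the thiophene and is joined to N5 by a triple bond. N5 bears a formal positive charge, and S3, bonded to N5 alone, bears a formal negative charge. The other product is carbon dioxide, `O=[C:7]=[O:8]`, built from C7, O8 and the carbonyl oxygen. Here C7-O8 rises to a double bond, and C7 has no bond to sulfur. On the product side, C1 bears no oxygen.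
Electronic energies in the gas phase are used throughout; one set of geometries, optimised at B3LYP-D3(BJ)/def2-SVP, serves both levels; a reaction energy is the difference between the separate, relaxed molecules of the two sides. From B3LYP-D3(BJ)/def2-SVP to ωB97M-V/def2-TZVP this step's reaction energy goes from 13.2 kcal/mol to 21.8 kcal/mol; that is a shift of +8.6 kcal/mol. For this class (261 counted steps), the median shift is +7.5 kcal/mol, with eight of ten between +6.1 kcal/mol and +9.0 kcal/mol; among those counted, this step lies inside that span. On a further step of the class, the class's rule gives its reaction energy at ωB97M-V/def2-TZVP as the one at B3LYP-D3(BJ)/def2-SVP plus 7.5 kcal/mol, with a margin of 1.5 kcal/mol, as far as that span reaches from the median; it is the shift's spread that the margin measures: how near either level comes to the true value is another matter. This step by the rule: 13.2 kcal/mol plus 7.5 kcal/mol comes to 20.7 kcal/mol, against 21.8 kcal/mol at ωB97M-V/def2-TZVP; the difference, 1.1 kcal/mol, is inside the margin.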